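`[H]/[N:6]=[C:5](O)/[N:9]=[CH:1]/N`

Start with what hangs on the atoms that matter. C1 carries an amino group and one hydrogen, and it is double-bonded to N9. N9 has no hydrogen on it and links C1 to C5. C5 carries a hydroxyl group and is double-bonded to N6, and N6 ends the chain with one hydrogen of its own. The whole step as drawn is `[H]/[N:6]=[C:5](O)/[N:9]=[CH:1]/N>>N[CH:1]1[NH:6][C:5](O)=[N:9]1`. By its class are meant the steps of two public data sets, computed anew, that share its pattern of bonds formed, broken and changed in order between the same elements.

Reading this as a synthetic chemist, I see one molecule going to one molecule with the same atoms, so this is an isomerisation. The reactant is an open chain with two carbon-nitrogen double bonds, joined through the single bond C5-N9. The run N6, C5, N9, C1 is four atoms long, so joining its two ends closes a ring.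

That joining is the one bond made here: C1-N6 forms. No bond breaks. C1-N9 drops to a single bond. C5-N9 rises to a double bond, and C5-N6 drops to a single bond. The amino group on C1, the hydroxyl group on C5 and the hydrogen on N6 stay on the atoms where they are drawn, and no hydrogen moves from one atom to another in this step. At the saddle point the reacting atoms form a ring of four atoms.

What is new in the product, `N[CH:1]1[N:9]=[C:5](O)[NH:6]1`, is a four-membered ring with one carbon-nitrogen double bond in it, and C1 is now a saturated ring carbon bearing the amino group and its hydrogen.

Counted from the minimum at the reactant end of the path: electronic energies, gas phase, geometries from B3LYP-D3(BJ)/def2-SVP throughout. From M06-2X/def2-TZVP to ωB97M-V/def2-TZVP this step's barrier goes from 32.5 kcal/mol to 31.3 kcal/mol: by -1.2 kcal/mol. Over 33 steps of the class, computed alike, that change has a median of -1.9 kcal/mol; its middle eight tenths run from -2.3 kcal/mol to -1.4 kcal/mol: this step lies over the upper end of that span. Add the class's median to a barrier at M06-2X/def2-TZVP: in eight of ten or more of these steps the sum lay within 0.5 kcal/mol of the barrier at ωB97M-V/def2-TZVP; on a next step of the class allow for as much. On this step itself 32.5 kcal/mol with the median added gives 30.6 kcal/mol, 0.7 kcal/mol from the 31.3 kcal/mol at ωB97M-V/def2-TZVP: outside that allowance; taken as it is, the barrier at M06-2X/def2-TZVP misses that at ωB97M-V/def2-TZVP by 1.2 kcal/mol; this step is itself among the 33 steps counted.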